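Notes to self on a carbamoyl shift. What the forecaster could see: the two drawn structures, the list of bonds that change, the level and the medium. What it could not see: any number from the calculation. The reaction is `[H]/[N:3]=[C:2](\OC)[CH:7](N)[C:5](N)=O>>CO/[C:2]([NH:3][C:5](N)=O)=[CH:7]/N`.

Reading the structures myself. In the reactant `[H]/[N:3]=[C:2](\OC)[CH:7](N)[C:5](N)=O`, C7 carries an amino group and the carbamoyl carbon C5, and C7 is bonded to C2. C2 carries the methoxy group and is doubly bonded to N3, which carries one hydrogen. In the product `CO/[C:2](=[CH:7]/N)[NH:3][C:5](N)=O`, C5 sits on N3. Between the two pictures C5-N3 forms and C7-C5 breaks. C7-C2 rises to a double bond, and C2-N3 drops to a single bond. The reacting atoms N3, C2, C7 and C5 form a ring of four atoms at the transition state.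

Now the forecast. The forecaster pictured C5 bridging C7 and N3 at once in a small ring. It reasoned that an acyl-type carbon should migrate more readily than an alkyl group would. The forecaster argued that a small-ring shift should nevertheless cost a lot of rehybridisation at C7 and N3, so it expected the barrier to be high by everyday standards. The forecaster thought the product might be the more stable side. It reasoned that a bridged migration should be close to symmetric in bond making and bond breaking, so it expected the two partial bonds to be of like length and guessed a central transition state.

Next, what the calculation gives, geometry before anything else. The saddle point shows C5-N3 at 1.56 Å and C7-C5 at 2.05 Å at the transition state. A word on definitions for what comes next: the charges are IAO charges and the bond orders are of Wiberg's kind, in the IAO basis, at B3LYP-D3(BJ)/def2-SVP on the data set's geometries. The calculation gives C5-N3 with a bond order of 0.75 at the transition state and C7-C5 with a bond order of 0.42. The two bonds of the backbone come out as C7-C2 with a bond order of 1.16 and C2-N3 with a bond order of 1.42. On how far each has come: C5-N3 stands at 70% of its change in bond order, and C7-C5 stands at 55% of its change in bond order. On the pair: the two forming and breaking bonds have made 62% of their change in bond order on average. The charges on the migrating carbon and on its two neighbours are C5 with a charge of 0.45 e, C7 with a charge of -0.19 e and N3 with a charge of -0.35 e.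

Energies need a convention: barriers are counted from the reactant as the data set optimised it on its own; unless something else is named they are given in electronic energy, in the gas phase, at B3LYP-D3/TZVP. The energies are the RGD1 data set's own, at B3LYP-D3/TZVP; the set assigned the saddle point to this reaction with a trained classifier and reports no path followed from it at a DFT level; bond orders and charges are ours, at B3LYP-D3(BJ)/def2-SVP on the data set's geometries. For the forward direction the calculation gives a 68.8 kcal/mol barrier in electronic energy at B3LYP-D3/TZVP in the gas phase (above the reactant as the data set optimised it on its own). Comparing the two sides, the calculation gives a reaction energy in electronic energy at B3LYP-D3/TZVP in the gas phase (between the molecules of the two sides, each as the data set optimised it on its own) that comes to 7.3 kcal/mol. At this level, the forecaster's guess that the product might be the more stable side does not hold. For the way back the calculation gives a reverse barrier in electronic energy at B3LYP-D3/TZVP in the gas phase (above the product as the data set optimised it on its own) that comes to 61.5 kcal/mol.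

Verdicts, item by item. On the barrier: the blind forecast of 40.0 kcal/mol for the barrier in electronic energy at B3LYP-D3/TZVP in the gas phase (above the reactant as the data set optimised it on its own) lies 28.8 kcal/mol under the calculated value. On the forming bond: the blind forecast of 2.00 Å for C5-N3 at the transition state is 0.44 Å longer than the calculated value. On the breaking bond: the forecast of 2.05 Å for C7-C5 is exactly the calculated value and counts as a hit. On the position of the saddle point: the blind forecast that the transition state would be central does not hold: the transition state is late.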